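The question is what barrier this step has at each of two levels of theory, where that barrier stands in its class, and what to allow for on a next step of the class. In the reaction `CO[C:5]1([NH:2]C)[O:1][CH:6]1O>>CO[C:5](=[O:1])[CH:6](O)[NH:2]C`, C5 carries a methoxy group and a methylamino group, attached through N2, and its ring neighbour C6 carries a hydroxyl group and a hydrogen. In this step, as in every member of its class, a carbon-nitrogen bond forms, a carbon-nitrogen bond breaks, a carbon-oxygen bond breaks and a carbon-oxygen single bond becomes a double bond; the members are steps that start from one molecule, all from two public data sets and recomputed here. In the steps of one class the same bonds change and the same ones share an atom; the members have at most 10 non-hydrogen atoms. The reactant is an epoxide: C5, C6 and O1 make up a three-membered ring. N2 bears a methyl group and a hydrogen. The C6-O1 bond breaks, and this opens the ring. The N2-C5 bond breaks as well, and the new C6-N2 bond forms, which takes the nitrogen from C5 over to C6. The C5-O1 bond rises to a double bond. At the saddle point the reacting atoms form a ring of four atoms. What is new in the product is an open chain with a methyl ester at C5, in which O1 is the carbonyl oxygen, and a carbon C6 that bears both the hydroxyl group and N2. Electronic energies in the gas phase, barriers from the minimum at the reactant end of the path; both levels on geometries from B3LYP-D3(BJ)/def2-SVP. This step's barrier is 33.5 kcal/mol at B3LYP/def2-SVP and 33.1 kcal/mol at B3LYP-D3(BJ)/def2-SVP: it moves by -0.4 kcal/mol. The class's own record, 128 steps computed alike: a median move of -0.9 kcal/mol, eight of ten from -2.0 kcal/mol to -0.4 kcal/mol: this step lies at the upper edge of that span. Here the allowance outweighs the class's median move, -0.9 kcal/mol; for a next step computed alike expect the barrier at B3LYP-D3(BJ)/def2-SVP within 1.1 kcal/mol of its barrier at B3LYP/def2-SVP plus the class's median: of the steps counted, eight of ten or more bear that out. Taken as it is, this step's barrier at B3LYP/def2-SVP misses the one at B3LYP-D3(BJ)/def2-SVP by 0.4 kcal/mol; the class's median added gives a sum of 32.6 kcal/mol, 0.5 kcal/mol away: within the allowance; on this step the median added makes the miss larger, not smaller. This step is one of the 128 steps counted.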